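`C[C:1](=O)[O:4]/[CH:7]=[CH:5]\[CH:6]=[N:3]\c1ccc(C#N)cc1`

An acetyl group sits on O4 and a para-cyanophenyl group on N3 in the step as drawn, `C[C:1](=O)[O:4]/[CH:7]=[CH:5]\[CH:6]=[N:3]\c1ccc(C#N)cc1>>C[C:1](=O)[N:3](c1ccc(C#N)cc1)/[CH:6]=[CH:5]\[CH:7]=[O:4]`. The step drawn here, read from left to right, is a 1,5-shift of an acyl group from oxygen to nitrogen. In the reactant `C[C:1](=O)[O:4]/[CH:7]=[CH:5]\[CH:6]=[N:3]\c1ccc(C#N)cc1`, O4 is the single-bonded oxygen of an enol acetate, joining the acyl carbon C1 to the vinylic carbon C7. C1 carries a methyl group and a carbonyl oxygen. C7 bears one hydrogen and is double-bonded to C5, drawn with O4 and C6 cis across that bond. C5 bears one hydrogen and is single-bonded to C6, the imine carbon, which bears one hydrogen and is double-bonded to N3. N3 bears no hydrogen, and its one substituent besides C6 is the aryl ring. Three carbons, C7, C5 and C6, link O4 to N3. The product `C[C:1](=O)[N:3](/[CH:6]=[CH:5]\[CH:7]=[O:4])c1ccc(C#N)cc1` is an amide whose nitrogen N3 bears the acetyl group, the aryl ring and the vinylic carbon C6, and its chain ends at C7 as an aldehyde with O4 as the carbonyl oxygen. N3-C1 forms and O4-C1 breaks, and C1 passes from O4 to N3. N3-C6 drops to a single bond, C6-C5 rises to a double bond, C5-C7 drops to a single bond, and C7-O4 rises to a double bond. The zero of every barrier is the reactant at its lowest located minimum; nothing was optimised in a solvent model: the gas-phase geometries are kept, and the energy in such a model is computed on them as they are; one level serves throughout, B3LYP-D3(BJ)/def2-SVP, and the energies are electronic. From the gas phase to a conductor-like polarizable continuum model of acetonitrile this step's barrier goes from 14.0 kcal/mol to 13.5 kcal/mol, a shift of -0.5 kcal/mol with the change of medium. In the class as counted, 155 steps, the median shift of the barrier is -1.8 kcal/mol; eight of ten lie between -2.9 kcal/mol and -0.5 kcal/mol; this step, itself counted, lies at the upper edge of that span. As for a further step of this class, its barrier in the gas phase less 1.8 kcal/mol stands for the one in the conductor-like model of acetonitrile, in most cases within 1.3 kcal/mol (so far does the span reach from its median); the margin speaks of the shift alone and leaves open whether the continuum model is right; with 1.3 kcal/mol of margin on 1.8 kcal/mol, eight cases of ten share the sign of the shift, while its size runs from -2.9 kcal/mol to -0.5 kcal/mol. Worked through for this step, 14.0 kcal/mol less 1.8 kcal/mol equals 12.2 kcal/mol; in the conductor-like model of acetonitrile the calculation finds 13.5 kcal/mol; the gap, 1.3 kcal/mol, lies inside the margin; with nothing taken off the gap would be 0.5 kcal/mol: on this step the rule does worse than leaving the barrier as it is.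

How often such an estimate holds was counted on some computed cases of the class; for further cases it may hold less often.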